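`C/[N:7]=[C:1](\N)[CH:9]=[C:6](C)C`

The bonds to make and break lie among N7, C1, C9 and C6 in this reaction: `C/[N:7]=[C:1](\N)[CH:9]=[C:6](C)C>>C[N:7]1[C:6](C)(C)[CH:9]=[C:1]1N`. The steps classed with this one are steps that start from one molecule, taken from a public data set and computed anew; they share one pattern of bonds with it: a carbon-nitrogen bond forms, a carbon-carbon single bond becomes a double bond, a carbon-carbon double bond becomes a single bond and a carbon-nitrogen double bond becomes a single bond. Of a structure only the changing bonds, and which of them have an atom in common, decide on membership; 9 non-hydrogen atoms is the largest member's size. The reactant is an open chain of four atoms, N7, C1, C9 and C6, with a double bond at each end: N7 is doubly bonded to C1, C9 is doubly bonded to C6, and a single bond joins C1 and C9. N7 carries a methyl group. C1 carries an amino group. C9 carries one hydrogen. C6 carries two methyl groups. N7 and C6 are the two ends of the chain, and the reactant has no bond between them. The drawing shows no formal charge on either side, and the product is an isomer of the reactant. The new bond is C6-N7, a single bond that closes the chain on itself. C1-N7 drops to a single bond, C6-C9 drops to a single bond, and C1-C9 rises to a double bond. The product has a four-membered ring. In it N7 bears three single bonds, C6 is a ring carbon with four single bonds, C9 keeps its hydrogen on a ring double bond, and C1 holds the amino group on that same double bond.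
The two barriers told here count from the minimum at the reactant end of the path; in this class one molecule passes through the saddle point; all at B3LYP-D3(BJ)/def2-SVP in the gas phase, the geometries and harmonic frequencies too. To the electronic barrier is added the change in zero-point energy, the energy that a molecule's vibrations keep even at absolute zero. With zero-point energy the barrier of this step reads 44.7 kcal/mol, in electronic energy 46.0 kcal/mol: they differ by the correction, -1.3 kcal/mol. 212 of this class's steps give a median correction of -1.3 kcal/mol; their middle four fifths span -2.0 kcal/mol to -0.8 kcal/mol; the step told here lies inside that range. With only the electronic barrier of a further step in hand: take off 1.3 kcal/mol, keep 0.7 kcal/mol as margin; at least four of five counted steps lay inside. Here: 44.7 kcal/mol with the median correction, 44.7 kcal/mol by the calculation: 0.0 kcal/mol apart, inside the margin.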